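`C[C:7]1=[C:4](C2CCCC2)[CH2:1][C:5](=[O:8])[CH2:3]1>>C[C:7]([C:4](C1CCCC1)=[CH2:1])=[CH2:3].[C-:5]#[O+:8]`

`CC(C)(C)[C:4]1=[C:7](C)[CH2:3][C:5](=[O:8])[CH2:1]1>>CC(C)(C)[C:4]([C:7](C)=[CH2:3])=[CH2:1].[C-:5]#[O+:8]`

Each of the two reactions drawn here, read from left to right, is a cheletropic loss of carbon monoxide from a cyclic ketone to a diene.

The one change between the two structures is the group on C4: the cyclopentyl member carries a saturated ring of five carbons there, the tert-butyl member a carbon holding three methyl groups. The rest of the drawing is identical in both. Each reactant is a five-membered cyclic ketone with one double bond in the ring. Going round that ring: C5 is the carbonyl carbon, double-bonded to O8 and joined to the two methylene carbons C1 and C3; C1 is joined to C4, C3 to C7, and C4 and C7 share the ring double bond. C7 bears a methyl group. In both reactions two bonds break, C1-C5 and C3-C5, and no bond forms between atoms that were separate. C1-C4 rises to a double bond, C7-C3 rises to a double bond, C5-O8 rises to a triple bond, and C4-C7 drops to a single bond. The changed group sits on C4, an atom that keeps all its neighbours; C4 is next to C1, which loses its bond to C5. The products are carbon monoxide, made of C5 and O8, and an open-chain diene with methylene ends C1 and C3 on the neighbouring carbons C4 and C7, which still carry the changed group and the methyl group.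

Both members' barriers are counted from the reactant at its lowest located minimum; one set of geometries, from the gas phase, serves both media; electronic energy and the level B3LYP-D3(BJ)/def2-SVP apply to every barrier here; two barriers that lie 1.0 kcal/mol or less apart count as too close to call.

For the cyclopentyl member the barrier in the gas phase is 56.4 kcal/mol, for the tert-butyl member it is 58.2 kcal/mol: the two lie 1.8 kcal/mol apart, and the cyclopentyl member has the lower barrier.

The cyclopentyl member comes to a barrier of 57.6 kcal/mol in a conductor-like polarizable continuum model of toluene, the tert-butyl member to one of 59.5 kcal/mol: the two lie 1.9 kcal/mol apart, and the cyclopentyl member has the lower barrier.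

Going from the gas phase to the conductor-like model of toluene, the barrier of the cyclopentyl member moves by +1.2 kcal/mol, that of the tert-butyl member by +1.3 kcal/mol; the tert-butyl member's barrier less the cyclopentyl member's makes a gap of +1.8 kcal/mol before the change and of +1.9 kcal/mol after, a move of 0.1 kcal/mol.

Across 320 counted pairs of 264 reactions in this class, the same change of medium moves a barrier by 1.1 kcal/mol in the median and a pair's gap by 0.1 kcal/mol, sizes without sign; eight of ten gaps move by 0.3 kcal/mol or less; the order that is called in the gas phase, in 131 pairs, stands in the conductor-like model of toluene in 122, is turned round in none and is too close to call in 9; this pair is one of those counted.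

With a further pair of the class in view, the gap in the conductor-like model of toluene is usually found within 0.3 kcal/mol of the gap in the gas phase; a barrier by itself moves by 1.1 kcal/mol in the median, at least twice as far as a gap (0.1 kcal/mol); what is counted is what the change of medium does to a pair's gap, not the error of the continuum model.

With 0.1 kcal/mol, the move of this pair's gap lies within the allowance of 0.3 kcal/mol; and the order stands: the lower barrier is the cyclopentyl member's in the gas phase and in the conductor-like model of toluene.

How often such an estimate holds was counted on some computed cases of the class; for further cases it may hold less often.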